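`CO[C@@H:9]1[CH:2]=[C:6](CC#N)[C:5]1=O>>CO/[CH:9]=[CH:2]\[C:6](CC#N)=[C:5]=O`

`CO[C@H:9]1[CH:2]=[C:6](C=O)[C:5]1=O>>CO/[CH:9]=[CH:2]\[C:6](C=O)=[C:5]=O`

The two reactions drawn here belong to one class: read from left to right, each is an electrocyclic ring opening of a cyclobutenone to a vinylketene.

Same in the cyanomethyl member and the formyl member: the reactant is a cyclobutenone, a four-membered carbon ring holding a ketone and one ring double bond. Going round the ring, C5 is the carbonyl carbon, C6 is bonded to it, C6 is double-bonded to C2, C2 carries a hydrogen and is bonded to C9, and C9 closes the ring to C5. C9 is the saturated ring carbon, with a methoxy group and a hydrogen on it. C5-C9 breaks and the ring opens there. Nothing new joins up: the remaining changes are in bond order between atoms already bonded. C5-C6 rises to a double bond, C6-C2 drops to a single bond, and C2-C9 rises to a double bond. The one change between the two members is the group on C6: a cyanomethyl group in the cyanomethyl member, a formyl group in the formyl member. C6 is not an end of the broken bond; it sits next to C5, which is. Each product is an open-chain vinylketene: C5 is the ketene carbon, double-bonded to C6 and to its oxygen, and C9, with the methoxy group, is the far end of the vinyl part.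

Two barriers that lie 1.0 kcal/mol or less apart count as too close to call; every barrier below is an electronic energy in the gas phase; the geometries come from B3LYP-D3(BJ)/def2-SVP for both levels; the zero of both barriers is the reactant at its lowest located minimum. At B3LYP/def2-SVP the calculation gives 34.5 kcal/mol for the cyanomethyl member and 29.0 kcal/mol for the formyl member: the two lie 5.5 kcal/mol apart, and the formyl member has the lower barrier. The barriers at B3LYP-D3(BJ)/def2-SVP are 33.0 kcal/mol for the cyanomethyl member and 28.5 kcal/mol for the formyl member; the formyl member's is the lower by 4.5 kcal/mol. Set against B3LYP/def2-SVP, B3LYP-D3(BJ)/def2-SVP moves the cyanomethyl member's barrier by -1.5 kcal/mol and the formyl member's by -0.5 kcal/mol; the gap, the formyl member's barrier less the cyanomethyl member's, goes from -5.5 kcal/mol to -4.5 kcal/mol: a move of 1.0 kcal/mol. For the 350 pairs counted in this class, which 307 reactions make up, the median size of a barrier's move is 0.6 kcal/mol, that of a gap's move 0.3 kcal/mol; 0.7 kcal/mol or less is the move of eight gaps in ten; the order that is called at B3LYP/def2-SVP, in 221 pairs, stands at B3LYP-D3(BJ)/def2-SVP in 211, is turned round in none and is too close to call in 10; this pair is among those counted. For a further pair of this class, what the gap is at B3LYP/def2-SVP serves as the estimate at B3LYP-D3(BJ)/def2-SVP, and eight of ten stay within 0.7 kcal/mol of that; against a gap's 0.3 kcal/mol, a barrier's own median move is 0.6 kcal/mol: twice as much or more; these numbers leave aside how near either level comes to the truth. For this pair the gap's move is 1.0 kcal/mol: beyond the 0.7 kcal/mol that covers eight cases of ten; the order of the two holds, with the formyl member the lower at B3LYP/def2-SVP as at B3LYP-D3(BJ)/def2-SVP.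

How often such an estimate holds was counted on some computed cases of the class; for further cases it may hold less often.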